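`C[C:4]#[C:1]C.N#CC[S:9][OH:6]`

Which bonds change in this step, and what does the calculation give for it? C1 and C4 each carry one methyl group, and S9 carries a cyanomethyl group next to O6, which bears H6. The step as drawn is `C[C:4]#[C:1]C.N#CC[S:9][OH:6]>>C/[CH:4]=[C:1](\C)[S@@:9](CC#N)=[O:6]`. As drawn, from left to right, this step is a syn addition of a sulfenic acid to an alkyne over five centres, giving the vinyl sulfoxide. On the left stands `C[C:4]#[C:1]C`, an alkyne of four carbons whose two inner atoms, C1 and C4, share the triple bond. Beside it stands `N#CC[S:9][OH:6]`, the sulfenic acid, with S9 singly bonded to O6 and to the methylene carbon of the cyanomethyl group. On the right stands `C/[CH:4]=[C:1](\C)[S@:9](=[O:6])CC#N`, the vinyl sulfoxide. C4-H6 and C1-S9 are new on the product side, and O6-H6 is gone: H6 passes from O6 to C4. C4-C1 is a triple bond on the left and a double bond on the right. In the product, C1 bears its methyl group and S9, and C4 bears its methyl group and the former H6. S9 is bonded there to C1, to the cyanomethyl group and to O6, drawn as a double bond, and its configuration is defined in the drawing. All energies are electronic energies in the gas phase; a reaction energy is the difference between the separate, relaxed molecules of the two sides; the two levels differ in how the energy is computed, not in the structures: the geometries are those of B3LYP-D3(BJ)/def2-SVP. This step's reaction energy reads -22.7 kcal/mol at B3LYP-D3(BJ)/def2-SVP and -26.7 kcal/mol at ωB97M-V/def2-TZVP: a shift of -4.0 kcal/mol. Among the 339 steps counted for this class, the median shift is -4.4 kcal/mol and eight of ten fall between -5.1 kcal/mol and -2.8 kcal/mol; this step is among those counted and lies inside that span. As to a further step of the class, its reaction energy at B3LYP-D3(BJ)/def2-SVP less 4.4 kcal/mol stands for the one at ωB97M-V/def2-TZVP, allowing 1.6 kcal/mol, as far as that span reaches from the median; such a margin covers the move from one level to the other and says nothing of the error left at the second. Applied to this step, the rule turns -22.7 kcal/mol into -27.1 kcal/mol (less 4.4 kcal/mol); the calculation at ωB97M-V/def2-TZVP has -26.7 kcal/mol, 0.4 kcal/mol away, inside the margin; without the median shift the two values lie 4.0 kcal/mol apart.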